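Notes to self on this step. Do the two new bonds grow in step, or does one of them run ahead?

The step as drawn: `O=C1CC/[N+:3](=[CH:2]/C2CC2)[N-:8]1.N#CC[N:1]=[CH2:9]>>N#CC[N:1]1[C@H:2](C2CC2)[N:3]2CCC(=O)[N:8]2[CH2:9]1`. As drawn, from left to right, this step is a 1,3-dipolar cycloaddition of an azomethine imine to an imine. Partner A is `O=C1CC/[N+:3](=[CH:2]/C2CC2)[N-:8]1`, which bears C2, N3 and N8, and partner B is `[CH2:9]=[N:1]CC#N`, which bears N1 and C9.

Reading the structures, partner A is built on a five-membered ring that contains a carbonyl group. N3 and N8 are neighbours in that ring. N3 has the formal positive charge and a double bond out to C2, which bears the cyclopropyl group. N8 has the formal negative charge and is bonded to the carbonyl carbon. Partner B is short: C9 is a methylene end, double-bonded to N1, and N1 bears the cyanomethyl group.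

What has to change? C2-N1 forms and N8-C9 forms. C2-N3 drops to a single bond, and N1-C9 drops to a single bond. The product holds two five-membered rings that share a nitrogen-nitrogen bond.

The two carbons on offer differ: C2 bears the cyclopropyl group, while C9 bears two hydrogens. Does that separate the two new bonds at the saddle point? How long are they there, and how far has each come?

At the transition state the optimised structure has 2.03 Å for C2-N1 and 1.98 Å for N8-C9 at the transition state. The end of the path has C2-N1 measuring 1.48 Å at the product end of the path and N8-C9 measuring 1.45 Å.

A note on terms before going on: the charges are IAO charges and the bond orders are of Wiberg's kind, in the IAO basis, at B3LYP-D3(BJ)/def2-SVP. The bond order of C2-N1 at the transition state, 0.41, and that of N8-C9, 0.46, are about the same. C2-N1 stands at 42% of its change in bond order at the transition state, and N8-C9 stands at 47% of its change in bond order. At the transition state, N8-C9 and C2-N1 are about equally far along, and along the path N8-C9 and C2-N1 change together. The calculation assigns a synchronicity of 0.95 at the transition state. On the side of the drawn double bonds, the transition state has C2-N3 with a bond order of 1.33 at the transition state and N1-C9 with a bond order of 1.45.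

Where on the path does this lie? The transition state is central, and the path has a single stage. This transition state is endo.

Which partner gives electrons? Partner A has given up 0.09 e of charge at the transition state, and partner B has taken up 0.09 e of charge at the transition state. On the frontier orbitals, the gap from the HOMO of partner B to the LUMO of partner A at B3LYP-D3(BJ)/def2-SVP, 6.4 eV, is larger than the gap from the HOMO of partner A to the LUMO of partner B at B3LYP-D3(BJ)/def2-SVP, 4.5 eV.

How high is the climb? Unless something else is named, barriers are counted from the complex of the two partners and given in free energy (low modes after Grimme, 1 M), in the gas phase, at ωB97M-V/def2-TZVP//B3LYP-D3(BJ)/def2-SVP. For this step the calculation gives a barrier of 22.6 kcal/mol at ωB97M-V/def2-TZVP//B3LYP-D3(BJ)/def2-SVP in the gas phase, in free energy (low modes after Grimme, 1 M), above the complex of the two partners.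

What does it cost, in electronic energy, to bend each partner into shape? The electronic distortion energy of partner B at B3LYP-D3(BJ)/def2-SVP in the gas phase, 9.0 kcal/mol, is smaller than that of partner A, 21.3 kcal/mol. The 21.3 kcal/mol of electronic energy to distort partner A, the 9.0 kcal/mol of electronic energy to distort partner B and the electronic interaction energy of -27.0 kcal/mol between them add up to the barrier of 3.3 kcal/mol in electronic energy above the separated molecules at B3LYP-D3(BJ)/def2-SVP in the gas phase.

Where does the step end? The computed path closes with a reaction energy of -13.0 kcal/mol at ωB97M-V/def2-TZVP//B3LYP-D3(BJ)/def2-SVP in the gas phase, in free energy (low modes after Grimme, 1 M), between the minima at the two ends of the path.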